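`[H]/N=[CH:7]\[C:8](C)=[N:3]\C`

A methyl group sits on C8 and a second one on N3 in the step `[H]/N=[CH:7]\[C:8](C)=[N:3]\C>>C[NH:3][C:8](C)=[C:7]=N`. C7 carries H7 and a double bond to an unlabelled nitrogen that bears one hydrogen. C8 is joined to C7 by a single bond and to N3 by a double bond.

The steps of its class are taken from two public data sets and computed anew: those in which the same pattern of bonds between the same elements forms, breaks and changes in order.

What is the reactant? Two imine groups stand on the neighbouring carbons C7 and C8. The group at C7 has one hydrogen on its carbon and one on its nitrogen. The group at C8 has a methyl group on its carbon and one on its nitrogen. The molecule as drawn has no ring and no formal charge.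

Which atom gives up a hydrogen, and which takes it? C7-H7 breaks and N3-H7 forms. The unlabelled nitrogen takes no part in this transfer: its hydrogen stays on it, and its double bond to C7 stands on both sides of the arrow.

What becomes of the bonds between the two ends? C8-C7 rises to a double bond and C8-N3 drops to a single bond. The heavy atoms all stay joined as they were drawn.

What is new in the product? It is a ketenimine: C7 has lost its hydrogen and stands between two double bonds, and N3, now an amine nitrogen, bears the former H7 beside its methyl group.

What do the reacting atoms form at the saddle point? There H7, C7, C8 and N3 make up a ring of four atoms.

Electronic energies in the gas phase, barriers from the minimum at the reactant end of the path; both levels on geometries from B3LYP-D3(BJ)/def2-SVP.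

Between B3LYP/def2-SVP and B3LYP-D3(BJ)/def2-SVP this step's barrier moves by +0.2 kcal/mol: from 63.6 kcal/mol to 63.8 kcal/mol. Its class, 90 steps computed alike, has a median of 0.0 kcal/mol for that change, with eight of ten from -0.3 kcal/mol to +0.2 kcal/mol: this step lies at the upper edge of that span. The class's median move, 0.0 kcal/mol, is small: what counts on a next step of this class computed alike is the allowance: the barrier at B3LYP/def2-SVP with the median added came within 0.3 kcal/mol of the barrier at B3LYP-D3(BJ)/def2-SVP in eight of ten or more of these steps. On this step itself 63.6 kcal/mol with the median added gives 63.6 kcal/mol, 0.2 kcal/mol from the 63.8 kcal/mol at B3LYP-D3(BJ)/def2-SVP: within that allowance; with nothing added the two barriers lie 0.2 kcal/mol apart; this step is one of the 90 steps counted.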